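Read the groups off the drawing with me: `O=[N+]([O-])/[CH:1]=[CH:8]\[CH:6]=[CH:4]/[CH:7]=[C:2]=O>>O=[N+]([O-])[C@@H:1]1[C:2](=O)[CH:7]=[CH:4][CH:6]=[CH:8]1`. As drawn, from left to right, this step is a six-electron ring closure of a dienylketene to a cyclohexa-2,4-dienone. What sits at the reacting atoms? At one end of the open chain on the left, C1 carries a nitro group and one hydrogen, and its double bond runs to C8. At the other end, C2 is the central carbon of the ketene, doubly bonded to oxygen on one side and to C7 on the other, and it carries no hydrogen. Between these ends stand C8, C6, C4 and C7, each with one hydrogen. And on the right? You have a ring of six carbons with a ketone in it. The new bond is C2-C1: it forms between the nitro-bearing carbon and the ketene carbon, and it closes the ring. Which bonds are gone? No bonded pair of atoms comes apart. You do see C2-C7 drop to a single bond, C8-C1 drop to a single bond and C4-C6 drop to a single bond, while C7-C4 rises to a double bond and C6-C8 rises to a double bond. C2 is now the ketone carbon, joined to oxygen, C7 and C1. C1 holds four different groups, the nitro group, a hydrogen, C2 and C8, and the drawing gives it one configuration. The geometries come from B3LYP-D3(BJ)/def2-SVP and stay the same at both levels; each reaction energy is taken between the minima at the two ends of the path; the energies are electronic, in the gas phase. At B3LYP-D3(BJ)/def2-SVP this step's reaction energy is -22.3 kcal/mol; at B3LYP-D3(BJ)/def2-TZVP it is -20.4 kcal/mol; the shift is +1.9 kcal/mol. For this class (67 counted steps), the median shift is +2.7 kcal/mol, with eight of ten between +2.2 kcal/mol and +3.1 kcal/mol; among those counted, this step lies under that span. On a further step of the class, add 2.7 kcal/mol to the value at B3LYP-D3(BJ)/def2-SVP, and the result estimates its reaction energy at B3LYP-D3(BJ)/def2-TZVP, allowing 0.5 kcal/mol, that span's farthest reach from its median; what the margin covers is the shift's spread among the counted steps, not the error of either level. Worked on this step, -22.3 kcal/mol plus 2.7 kcal/mol makes -19.6 kcal/mol, where B3LYP-D3(BJ)/def2-TZVP gives -20.4 kcal/mol; 0.8 kcal/mol apart, outside the margin.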